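`COC(=O)[C:2]1=[C:5](C(F)(F)F)[CH2:9][S:4](=O)(=O)[CH2:7]1`

The ring carbon C2 carries a methyl ester group, its neighbour C5 carries a trifluoromethyl group, and these two carbons share the only carbon-carbon double bond of the ring. Each of them has one further ring neighbour, a methylene carbon: C7 on C2 and C9 on C5. Both methylene carbons are bonded to S4, a sulfur atom bearing two oxo groups, so the ring has five members. The two substituents differ, so the two halves of the ring differ as well, and C7 and C9 are distinct atoms. The reaction as drawn is `COC(=O)[C:2]1=[C:5](C(F)(F)F)[CH2:9][S:4](=O)(=O)[CH2:7]1>>COC(=O)[C:2]([C:5](C(F)(F)F)=[CH2:9])=[CH2:7].O=[S:4]=O`.

Reading the two sides against each other, the sulfur atom leaves the ring with both of its oxygen atoms and appears as sulfur dioxide. For this, C9-S4 and C7-S4 break. These are the two bonds that the drawing removes outright, and no new link between atoms appears anywhere. The four carbons C7, C2, C5 and C9 stay connected as an open chain, and the ester and trifluoromethyl groups stay on C2 and C5. The former methylene carbons of the ring become the two methylene ends of a diene. The double bond of the ring thus gives way to two double bonds at the ends of the chain, one on each side of the central carbon-carbon link. Both carbon-sulfur bonds break in the same step, with one saddle point between the ring and the two products.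

Energies are electronic, at B3LYP-D3(BJ)/def2-SVP; the barrier is counted from the minimum at the reactant end of the path; each number in a solvent rests on single points at the gas-phase geometries and is set against the gas phase; 0.5 kcal/mol or less counts as about the same. The calculation gives this step a barrier of 19.7 kcal/mol in the gas phase. With the conductor-like model, acetonitrile raises the barrier by 1.4 kcal/mol; toluene raises it by 0.9 kcal/mol. With SMD, acetonitrile raises the barrier by 1.6 kcal/mol; toluene raises it by 1.0 kcal/mol. Which of the two continuum models is used, the conductor-like one or SMD, moves the barrier by no more than 0.5 kcal/mol for either solvent. By charge is meant the IAO charge. The labelled atoms are C2, C5, C7, C9 and S4, the ring atoms of the reactant as drawn: C9-S4 and C7-S4 break, C9-C5 and C2-C7 each rise to a double bond, and C5-C2 drops to a single bond. Signs aside, the labelled atoms bear 0.64 e less charge at the transition state than at the reactant end of the path. In every 100 steps computed alike whose labelled atoms bear over 0.10 e less charge, signs aside, at the transition state, acetonitrile in the conductor-like model lowers the barrier in 31, raises it in 34 and leaves it about the same in 35: this step belongs to the 34 with the higher barrier; in SMD acetonitrile raises this step's barrier. On the same geometries the more reliable ωB97M-V/def2-TZVP gives this step a gas-phase barrier of 33.2 kcal/mol.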